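`C=CC[N+:6](=[CH2:8])[O-:9].CS[C:2]#[C:1]C`

Two new bonds have to be made here: C8-C1 forms and O9-C2 forms. Nothing is cut outright. The partners are `C=CC[N+:6](=[CH2:8])[O-:9]`, which carries the allyl group on N6, a methylene end at C8 and the negatively charged O9, and the alkyne `CS[C:2]#[C:1]C`, with a methyl group on C1 and a methylthio group on C2. In the drawn structures C8-N6 drops to a single bond, and the triple bond C1-C2 is drawn as a double bond in `C=CC[N:6]1[CH2:8][C:1](C)=[C:2](SC)[O:9]1`. The product holds a ring of five atoms, N6, C8, C1, C2 and O9, with the sulfur substituent on the carbon next to oxygen. At the saddle point the reacting atoms form a ring of five atoms as well.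

As a bench chemist reading somebody's calculation, I ask plain things. How high is the climb to that saddle point? What does the same climb come to when another level is put on the same set of optimised structures? How much energy does ring closure set free?

A word on conventions comes before any energy: the level is B3LYP-D3(BJ)/def2-SVP in the gas phase and the energies are given in electronic energy, unless something else is named; a barrier is counted from the separated molecules. All other levels are single points on those optimised structures.

The barriers come in one pass, and on the geometries optimised at B3LYP-D3(BJ)/def2-SVP, the saddle point's and those of the minima on both sides, the barrier in electronic energy above the separated molecules in the gas phase comes to 7.5 kcal/mol at B3LYP-D3(BJ)/def2-SVP, 7.1 kcal/mol at B3LYP-D3(BJ)/6-31G(d), 10.3 kcal/mol at M06-2X/6-31G(d), 14.8 kcal/mol at M06-2X/def2-TZVP, 6.6 kcal/mol at PBE0-D3(BJ)/def2-SVP and 15.8 kcal/mol at ωB97X-D/def2-TZVP.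

Now the reaction energies, one level after another. The geometry's own level yields a reaction energy of -49.8 kcal/mol in electronic energy between the separate, relaxed molecules of the two sides at B3LYP-D3(BJ)/def2-SVP in the gas phase. With the other basis set the calculation finds a reaction energy of -52.2 kcal/mol in electronic energy between the separate, relaxed molecules of the two sides at B3LYP-D3(BJ)/6-31G(d)//B3LYP-D3(BJ)/def2-SVP in the gas phase. Next stands a reaction energy of -56.6 kcal/mol in electronic energy between the separate, relaxed molecules of the two sides at M06-2X/6-31G(d)//B3LYP-D3(BJ)/def2-SVP in the gas phase. Its partner level comes out with a reaction energy of -47.6 kcal/mol in electronic energy between the separate, relaxed molecules of the two sides at M06-2X/def2-TZVP//B3LYP-D3(BJ)/def2-SVP in the gas phase. Then there is a reaction energy of -57.2 kcal/mol in electronic energy between the separate, relaxed molecules of the two sides at PBE0-D3(BJ)/def2-SVP//B3LYP-D3(BJ)/def2-SVP in the gas phase. The list closes with a reaction energy of -47.6 kcal/mol in electronic energy between the separate, relaxed molecules of the two sides at ωB97X-D/def2-TZVP//B3LYP-D3(BJ)/def2-SVP in the gas phase.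

What remains is the distance of each barrier from the value at the geometry's own level, in the same order. Going from B3LYP-D3(BJ)/def2-SVP to B3LYP-D3(BJ)/6-31G(d)//B3LYP-D3(BJ)/def2-SVP, in electronic energy in the gas phase, moves the barrier, counted from the separated molecules, by 0.4 kcal/mol, which counts as about the same. Going from B3LYP-D3(BJ)/def2-SVP to M06-2X/6-31G(d)//B3LYP-D3(BJ)/def2-SVP, in electronic energy in the gas phase, raises the barrier, counted from the separated molecules, by 2.8 kcal/mol. Going from B3LYP-D3(BJ)/def2-SVP to M06-2X/def2-TZVP//B3LYP-D3(BJ)/def2-SVP, in electronic energy in the gas phase, raises the barrier, counted from the separated molecules, by 7.3 kcal/mol. Going from B3LYP-D3(BJ)/def2-SVP to PBE0-D3(BJ)/def2-SVP//B3LYP-D3(BJ)/def2-SVP, in electronic energy in the gas phase, moves the barrier, counted from the separated molecules, by 0.9 kcal/mol, which counts as about the same. Going from B3LYP-D3(BJ)/def2-SVP to ωB97X-D/def2-TZVP//B3LYP-D3(BJ)/def2-SVP, in electronic energy in the gas phase, raises the barrier, counted from the separated molecules, by 8.3 kcal/mol.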